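The ring to keep in mind is the one the reacting atoms make at the saddle point of `CO[c:2]1[cH:4][cH:3]o[cH:5]1.N#Cc1cccc([CH:8]=[O:6])c1>>CO[C:2]1=[CH:4][C@H:3]2O[C@@H:5]1[C@H:8](c1cccc(C#N)c1)[O:6]2`: six atoms, C5, C2, C4, C3, O6 and C8, in an exo transition state. As drawn, from left to right, this step is a hetero-Diels-Alder reaction of a diene with a heterodienophile.

Reading the drawing: the furan ring has the methoxy group on C2, and C3 and C5 are the two carbons bonded to the ring oxygen. The aldehyde carbon C8 sits on a benzene ring that also carries a cyano group, and O6 is its oxygen. Two bonds form, C5-C8 and C3-O6. C2-C4 rises to a double bond. C5-C2 and C4-C3 each drop to a single bond, and so does C8-O6. In the product, C3 and C5 are bridgeheads, joined through the old ring oxygen, through C4 and C2, and through O6 and C8.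

The saddle point and the minima on both sides were optimised at B3LYP-D3(BJ)/def2-SVP. Every other level below is a single point on those geometries. Open questions for later me: how high is the barrier at each level, and what does each level give for the energy of the whole step?

Unless something else is named, barriers are counted from the separated molecules and given in electronic energy, in the gas phase, at B3LYP-D3(BJ)/def2-SVP. The geometry's own level gives a 17.7 kcal/mol barrier at B3LYP-D3(BJ)/def2-SVP in the gas phase, in electronic energy, above the separated molecules. Leaving out the dispersion term gives a 24.9 kcal/mol barrier at B3LYP/def2-SVP//B3LYP-D3(BJ)/def2-SVP in the gas phase, in electronic energy, above the separated molecules. The next single point gives a 15.3 kcal/mol barrier at PBE0-D3(BJ)/def2-TZVP//B3LYP-D3(BJ)/def2-SVP in the gas phase, in electronic energy, above the separated molecules. The last one gives a 19.1 kcal/mol barrier at ωB97X-D/6-311+G(d,p)//B3LYP-D3(BJ)/def2-SVP in the gas phase, in electronic energy, above the separated molecules.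

Now the energy of the step itself, bicyclic product against the furan and the aldehyde. The geometry's own level has a 2.3 kcal/mol reaction energy at B3LYP-D3(BJ)/def2-SVP in the gas phase, in electronic energy, between the separate, relaxed molecules of the two sides. Leaving out the dispersion term, the calculation has a 9.2 kcal/mol reaction energy at B3LYP/def2-SVP//B3LYP-D3(BJ)/def2-SVP in the gas phase, in electronic energy, between the separate, relaxed molecules of the two sides. The next single point comes to a -4.0 kcal/mol reaction energy at PBE0-D3(BJ)/def2-TZVP//B3LYP-D3(BJ)/def2-SVP in the gas phase, in electronic energy, between the separate, relaxed molecules of the two sides. The last one comes to a -0.9 kcal/mol reaction energy at ωB97X-D/6-311+G(d,p)//B3LYP-D3(BJ)/def2-SVP in the gas phase, in electronic energy, between the separate, relaxed molecules of the two sides.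

Back to the barrier, this time as shifts, in the same sequence of levels. What does the dispersion term do to it? At B3LYP-D3(BJ)/def2-SVP, in electronic energy, the D3(BJ) dispersion term lowers the barrier, counted from the separated molecules, by 7.2 kcal/mol. Then the two remaining single points, each set against the geometry's own level. For the first of them, in electronic energy in the gas phase, the change from B3LYP-D3(BJ)/def2-SVP to PBE0-D3(BJ)/def2-TZVP//B3LYP-D3(BJ)/def2-SVP lowers the barrier, counted from the separated molecules, by 2.4 kcal/mol. For the second, in electronic energy in the gas phase, the change from B3LYP-D3(BJ)/def2-SVP to ωB97X-D/6-311+G(d,p)//B3LYP-D3(BJ)/def2-SVP raises the barrier, counted from the separated molecules, by 1.4 kcal/mol.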